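What are the barrier, the lengths of the two changing bonds and the position of the transition state for the step `C/[N:8]=[CH:1]/[C:5](C1CC1)=[CH:4]\[O:9][C:7](C)=O>>C[N:8](/[CH:1]=[C:5](/C1CC1)[CH:4]=[O:9])[C:7](C)=O`?

On seeing the structures the forecaster thought of an intramolecular acyl transfer in which the imine nitrogen N8 would attack the acetyl carbon C7 as the bond from C7 to O9 let go. The forecaster pictured the electrons of the imine and the enol ester double bonds shifting in concert across the carbon bridge. It reasoned that C7 would be partly tetrahedral at the transition state, caught between an incoming nitrogen and a departing oxygen. The forecaster argued that the acetyl carbonyl oxygen would take on some alkoxide-like character there. The forecaster assumed that the neutral imine nitrogen would be the attacker and that the conjugated fragment on O9 would be a decent leaving group. It concluded that the bonding changes should be quite synchronous, with neither bond far advanced. The forecaster judged the height of the barrier from this neutral nitrogen nucleophile. It reasoned that the forming nitrogen-carbon bond should be a bit longer than the breaking carbon-oxygen bond, since the breaking bond should still be largely intact while the nitrogen was only approaching. The forecaster concluded that the need to rehybridise C7 and to build up charge would place the transition state centrally.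

The step drawn here, read from left to right, is a 1,5-shift of an acyl group from oxygen to nitrogen.

The drawn structures fix the bookkeeping. In the reactant, N8 carries a methyl group and is double-bonded to C1. C1 is joined to C5, which bears the cyclopropyl ring and is double-bonded to C4. C4 is bonded to O9, and O9 carries the acetyl group through C7. C1, C5 and C4 thus form a three-carbon bridge between N8 and O9. In the same step N8-C7 forms and O9-C7 breaks. On the drawn product side, C1-C5 and C4-O9 rise to double bonds, while N8-C1 and C5-C4 drop to single bonds. The methyl group stays on N8 and the cyclopropyl ring stays on C5.

The energies come next. Unless something else is named, an energy here is an electronic energy at M06-2X/def2-TZVP on geometries from B3LYP-D3(BJ)/def2-SVP in the gas phase, and a barrier is counted from the minimum at the reactant end of the path. Between the two structures the calculation places a reaction energy of -3.7 kcal/mol in electronic energy between the minima at the two ends of the path at M06-2X/def2-TZVP//B3LYP-D3(BJ)/def2-SVP in the gas phase. For the climb to the saddle point, on the geometries optimised at B3LYP-D3(BJ)/def2-SVP, the saddle point's and those of the minima on both sides, the barrier in electronic energy above the minimum at the reactant end of the path in the gas phase comes to 8.6 kcal/mol at B3LYP-D3(BJ)/def2-SVP, 9.6 kcal/mol at B3LYP-D3(BJ)/def2-TZVP, 11.1 kcal/mol at ωB97M-V/def2-TZVP, 10.0 kcal/mol at ωB97X-D/6-311+G(d,p) and 11.6 kcal/mol at M06-2X/def2-TZVP. The blind forecast of 24.0 kcal/mol for the barrier in electronic energy above the minimum at the reactant end of the path at M06-2X/def2-TZVP//B3LYP-D3(BJ)/def2-SVP in the gas phase lies 12.4 kcal/mol over the calculated value.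

The shape of the path is the next matter. The path has a single stage. Its saddle point shows a single imaginary frequency of 316i cm-1. N8-C7 makes up 77% of the stretching of the two forming and breaking bonds in the imaginary mode, and O9-C7 makes up 23% of the stretching of the two forming and breaking bonds in the imaginary mode.

Now the geometry of the two changing bonds. For the forming bond the optimised structures show N8-C7 measuring 1.41 Å at the product end of the path and N8-C7 measuring 1.84 Å at the transition state. The forecast of 1.95 Å for N8-C7 is 0.11 Å longer than the calculated value and counts as a hit. For the breaking bond they show O9-C7 measuring 1.38 Å at the reactant end of the path and O9-C7 measuring 1.56 Å at the transition state. The forecast of 1.85 Å for O9-C7 is 0.29 Å longer than the calculated value.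

The electronic structure of the saddle point remains. The bond orders are of Wiberg's kind, in the IAO basis and the charges are IAO charges, at B3LYP-D3(BJ)/def2-SVP. The two bonds to C7 have a bond order of 0.47 for N8-C7 at the transition state and a bond order of 0.67 for O9-C7. Along the bridge the structure has a bond order of 1.20 for C1-C5 and a bond order of 1.53 for C5-C4. At its two ends stand a bond order of 1.66 for N8-C1 and a bond order of 1.25 for C4-O9. On the nitrogen the calculation has N8 with a charge of -0.27 e at the reactant end of the path and N8 with a charge of -0.17 e at the transition state. The migrating carbon shows C7 with a charge of 0.54 e at the reactant end of the path and C7 with a charge of 0.51 e at the transition state. The oxygen shows O9 with a charge of -0.32 e at the reactant end of the path and O9 with a charge of -0.35 e at the transition state.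

How far along the path does the saddle point stand? N8-C7 stands at 42% of its change in bond order, and O9-C7 stands at 32% of its change in bond order. The two forming and breaking bonds have made 37% of their change in bond order on average. The blind forecast that the transition state would be central does not hold: the saddle point is early.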